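`CC(C[CH:6](C)C)[C:1](O)=[O:9]`

Which bonds have to be made and broken among C1, C6, O9 and H6 in `CC(C[CH:6](C)C)[C:1](O)=[O:9]>>CC1C[C:6](C)(C)[C:1]1(O)[OH:9]`?

A carbon-carbon bond forms, a hydrogen-oxygen bond forms, a carbon-hydrogen bond breaks and a carbon-oxygen double bond becomes a single bond: this pattern the step shares with the other members of its class, steps that start from one molecule, all from two public data sets, all recomputed at one level. For the class it counts which bonds change and which of them share an atom, nothing else in the molecule; no member has more than 10 non-hydrogen atoms.

What is the starting molecule? It is a carboxylic acid on a saturated chain of five carbons, with two methyl branches and no formal charge. C1 is the acid carbon: it bears a hydroxyl group, the double bond to O9 and a bond to the neighbouring chain carbon, which carries one methyl group and one hydrogen. A methylene group joins that carbon to C6. C6 bears two methyl groups and H6, and it has three carbon neighbours. O9 bears no hydrogen.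

Where do the named atoms change partners? C6-C1 forms between C6 and the acid carbon. O9-H6 forms at the oxygen of the double bond, C6-H6 breaks, and C1-O9 drops to a single bond. At the saddle point the reacting atoms C1, C6, H6 and O9 form a ring of four atoms.

What does the product have that the acid lacks? C6-C1 closes a ring of four carbons, which holds C1, C6, the methylene group and the carbon with one methyl group. C1 bears two hydroxyl groups, one of them O9 with the former H6, and C6 bears no hydrogen.

Both barriers count from the minimum at the reactant end of the path, at B3LYP-D3(BJ)/def2-SVP, with geometries and harmonic frequencies of that level, as an ideal gas at 298.15 K and 1 atm; in this class one molecule passes through the saddle point. A Gibbs free energy of activation adds to the electronic barrier the changes in zero-point energy, thermal enthalpy and, times minus the temperature, entropy. A correction of -3.4 kcal/mol leads from this step's barrier of 91.5 kcal/mol in electronic energy to 88.1 kcal/mol in free energy. 96 of this class's steps give a median correction of -2.3 kcal/mol; their middle four fifths span -3.3 kcal/mol to -1.1 kcal/mol; the step told here lies under that range. To estimate a further step of this class, take 2.3 kcal/mol off its electronic barrier and expect to be within 1.2 kcal/mol, as for at least four in five counted steps. On this step the rule predicts 89.2 kcal/mol, the calculation finds 88.1 kcal/mol, 1.1 kcal/mol away, inside the margin; the margin is the greater distance from the median to an end of the range, so a step past the end nearer the median may still fall inside it.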